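Four bonds are made or broken in this step, and the atom labels on the reaction `CC(=O)C[CH2:2][c:7]1[n:1][o:3][c:6](=O)[o:5]1>>CC(=O)C[CH2:2][N:1]=[C:7]=[O:5].O=[C:6]=[O:3]` name them.

The step drawn here, read from left to right, is a loss of carbon dioxide from a dioxazolone to an isocyanate (the Lossen type).

One bond forms: C2-N1 is the new bond. Three bonds break: C2-C7 breaks, N1-O3 breaks and C6-O5 breaks. Two bonds stay in place and change their order: C7-O5 rises to a double bond, and O3-C6 rises to a double bond.

The reactant `CC(=O)C[CH2:2][c:7]1[n:1][o:3][c:6](=O)[o:5]1` contains a ring of five atoms. Going round it, the atoms are C7, N1, O3, C6 and O5, and O5 is joined back to C7. C6 also carries a carbonyl oxygen outside the ring. This oxygen has no label, and it stays on C6 throughout. C7 bears the one carbon substituent of the ring, which is attached through C2. N1, O3 and O5 carry no substituent.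

C2 is a methylene carbon with two hydrogens. Its neighbour in the chain is a further methylene group, which is joined to a ketone carbonyl carbon, and that carbon bears a methyl group. The side chain therefore has four carbons, with the ketone oxygen on the third carbon counted from C2. The ketone group and the further methylene group stand outside the bonds that change.

Two of the three breaking bonds, N1-O3 and C6-O5, lie in the ring. The third, C2-C7, joins the ring to the chain. Neither product contains a ring.

The five ring atoms divide between two products. N1, C7 and O5 make up the isocyanate group of `CC(=O)C[CH2:2][N:1]=[C:7]=[O:5]`, where C2 is bonded to N1 and the chain keeps its ketone group and methyl group. C6 and O3 end up in carbon dioxide, `O=[C:6]=[O:3]`, along with the unlabelled carbonyl oxygen. Atom by atom, the neighbours change as follows: C2 exchanges carbon C7 for nitrogen N1, N1 exchanges O3 for C2, O5 keeps C7 alone, and O3 keeps C6 alone.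

At B3LYP-D3(BJ)/def2-SVP in the gas phase: electronic energies, counted from the minimum at the reactant end of the path; a bond's progress is the share made of its change in Wiberg bond order between the path's two ends.

This step's barrier is 38.6 kcal/mol and its reaction energy -44.0 kcal/mol.

The saddle point in numbers: C2-N1 2.20 Å (bond order 0.15), C2-C7 1.56 Å (bond order 0.82), N1-O3 1.93 Å (bond order 0.34) and C6-O5 2.21 Å (bond order 0.16).

The 65 steps of its class, computed alike, have a median of 45% for how far the four forming and breaking bonds have come at the saddle point, and eight of ten lie between 44% and 46%; here it is 46% on the mean: this step lies at the upper edge of that span.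

Of these steps the half with a reaction energy of -46.0 kcal/mol or under has its saddle points at a median of 45%, the other half at 46%: in this class the two halves do not part clearly; this step is of the less downhill half.

Three classes computed alike, in the order of their median reaction energies, each with that median and with the median of how far the bonds have come at its saddle points: this step's class, 65 steps: -46.0 kcal/mol, 45%; a transfer of two hydrogens from formic acid to a carbonyl group, drawn as one step, 66 steps: -17.7 kcal/mol, 42%; a loss of dinitrogen from a 2,5-disubstituted tetrazole to a nitrile imine, 74 steps: +20.4 kcal/mol, 68%.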